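Start with the drawing: `C[C:8](C)=[S+:5][O-:6].C[Si](C)(C)[C:3]#[CH:1]>>C[Si](C)(C)[C:3]1=[CH:1][O:6][S:5][C:8]1(C)C`. C8 carries two methyl groups and is double-bonded to S5. S5 carries O6, with the formal plus on S5 and the formal minus on O6. On the alkyne, C3 carries the trimethylsilyl group and C1 carries a hydrogen.

As drawn, from left to right, this step is a 1,3-dipolar cycloaddition of a sulfine (a thiocarbonyl oxide) to an alkyne.

Two bonds form, C8-C3 and O6-C1, and the product has a ring of five atoms: C8, S5, O6, C1 and C3. C8-S5 drops to a single bond, and C1-C3 drops from a triple to a double bond. The trimethylsilyl group stays on C3 and both methyl groups stay on C8.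

How hard should this be? The forecaster reasoned that a sulfine is a weak dipole. It judged the alkyne unactivated apart from the silyl group. It expected the two methyl groups on C8 to add cost as the dipole bends and C8 pyramidalises. The forecaster reasoned that distorting the linear alkyne should cost energy too. A barrier somewhat above that of an alkene analogue was expected.

For the overall energy, the forecaster reasoned that trading two pi bonds for two sigma bonds should be strongly exothermic. It expected the weak sulfur-oxygen single bond in the ring to temper this. It also expected the new bonds to unsaturated carbons to be modest and the lost conjugation of the sulfine to take a further share.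

Now the energies. The level is ωB97M-V/def2-TZVP//B3LYP-D3(BJ)/def2-SVP in the gas phase and the energies are given in electronic energy, unless something else is named; a barrier is counted from the separated molecules. For the climb to the saddle point, the calculation gives a 23.4 kcal/mol barrier in electronic energy above the separated molecules at ωB97M-V/def2-TZVP//B3LYP-D3(BJ)/def2-SVP in the gas phase. The blind forecast of 25.0 kcal/mol for the barrier in electronic energy above the separated molecules at ωB97M-V/def2-TZVP//B3LYP-D3(BJ)/def2-SVP in the gas phase came out 1.6 kcal/mol too high, which counts as a hit.

Next come the other levels on the same structures. With the saddle point and the minima on both sides kept as optimised at B3LYP-D3(BJ)/def2-SVP, the barrier in electronic energy above the separated molecules in the gas phase comes to 13.1 kcal/mol at B3LYP-D3(BJ)/def2-SVP, 13.0 kcal/mol at B3LYP-D3(BJ)/6-31G(d), 16.2 kcal/mol at M06-2X/6-31G(d), 12.8 kcal/mol at PBE0-D3(BJ)/def2-SVP and 23.4 kcal/mol at ωB97M-V/def2-TZVP.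

Each shift below is read against the geometry's own level. Changing the basis set alone, set against B3LYP-D3(BJ)/def2-SVP, B3LYP-D3(BJ)/6-31G(d)//B3LYP-D3(BJ)/def2-SVP moves the barrier, counted from the separated molecules, by 0.1 kcal/mol, which counts as about the same, both in electronic energy in the gas phase. Changing the functional alone, set against B3LYP-D3(BJ)/def2-SVP, PBE0-D3(BJ)/def2-SVP//B3LYP-D3(BJ)/def2-SVP moves the barrier, counted from the separated molecules, by 0.3 kcal/mol, which counts as about the same, both in electronic energy in the gas phase. Changing both, set against B3LYP-D3(BJ)/def2-SVP, M06-2X/6-31G(d)//B3LYP-D3(BJ)/def2-SVP raises the barrier, counted from the separated molecules, by 3.1 kcal/mol, both in electronic energy in the gas phase.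

Solvent comes last, with two continuum models for each of two solvents. Toluene goes first. Going from the gas phase to a conductor-like polarizable continuum model of toluene at B3LYP-D3(BJ)/def2-SVP, in electronic energy, raises the barrier, counted from the separated molecules, by 2.0 kcal/mol, and going from the gas phase to the SMD (solvation model based on density) continuum model of toluene at B3LYP-D3(BJ)/def2-SVP, in electronic energy, raises the barrier, counted from the separated molecules, by 1.6 kcal/mol. Acetonitrile is next. Going from the gas phase to a conductor-like polarizable continuum model of acetonitrile at B3LYP-D3(BJ)/def2-SVP, in electronic energy, raises the barrier, counted from the separated molecules, by 3.6 kcal/mol, and going from the gas phase to the SMD (solvation model based on density) continuum model of acetonitrile at B3LYP-D3(BJ)/def2-SVP, in electronic energy, raises the barrier, counted from the separated molecules, by 2.7 kcal/mol.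

Where does the step lead? The path closes with a reaction energy in electronic energy between the minima at the two ends of the path at B3LYP-D3(BJ)/def2-SVP in the gas phase that comes to -46.9 kcal/mol. Next stands a reaction energy in electronic energy between the minima at the two ends of the path at ωB97M-V/def2-TZVP//B3LYP-D3(BJ)/def2-SVP in the gas phase that comes to -37.2 kcal/mol. The calculation also has a reaction energy in electronic energy between the separate, relaxed molecules of the two sides at ωB97M-V/def2-TZVP//B3LYP-D3(BJ)/def2-SVP in the gas phase that comes to -42.3 kcal/mol. The blind forecast of -40.0 kcal/mol for the reaction energy in electronic energy between the separate, relaxed molecules of the two sides at ωB97M-V/def2-TZVP//B3LYP-D3(BJ)/def2-SVP in the gas phase came out 2.3 kcal/mol too high.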